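Two bonds have to be made in `C1CC1[N+:5](=[CH2:8])[O-:6].CN(C)[C:4]#[C:9]C>>CN(C)[C:4]1=[C:9](C)[O:6][N:5](C2CC2)[CH2:8]1`: C8-C4 and O6-C9. Each joins an atom of one molecule to an atom of the other. C8 is the methylene end of `[CH2:8]=[N+:5]([O-:6])C1CC1` and is doubly bonded to N5. O6 sits on the same nitrogen; N5 carries the positive formal charge, O6 the negative one, and N5 also bears the cyclopropyl group. In `C[C:9]#[C:4]N(C)C` the triple bond runs from C4, which bears the dimethylamino group, to C9, which bears the methyl group.

As drawn, no bond is lost altogether. C8-N5 drops to a single bond, and C4-C9 drops to a double bond. N5-O6 is drawn single on both sides. In `C[C:9]1=[C:4](N(C)C)[CH2:8][N:5](C2CC2)[O:6]1` the atoms C4, C9, O6, N5 and C8 make up a ring of five atoms, with C4 bonded to C8 and C9 bonded to O6. The dimethylamino group stays on C4, the methyl group on C9 and the cyclopropyl group on N5. As drawn, from left to right, this step is a 1,3-dipolar cycloaddition of a nitrone to an alkyne.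

The drawings end there, and the energies and distances along the way have to come from the calculation. Unless the sentence names something else, read every energy as electronic energy at B3LYP-D3(BJ)/def2-SVP in the gas phase and every barrier as measured from the complex of the two partners. In what comes, by bond order is meant the Wiberg bond order in the IAO basis. Where do C8, C4, O6 and C9 stand near the start of the stretch in which the bonds change? The point at 2% of the stretch of the path in which the bonds change has an electronic energy at B3LYP-D3(BJ)/def2-SVP in the gas phase of 10.7 kcal/mol above the complex of the two partners, with 2.74 Å for C8-C4 (bond order 0.05), 2.53 Å for O6-C9 (0.05).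

At the transition state C8, C4, C9, O6 and N5 make up a ring of five atoms. How high does that saddle point stand? The calculation gives a barrier of 18.8 kcal/mol in electronic energy above the complex of the two partners at B3LYP-D3(BJ)/def2-SVP in the gas phase. Right beside it stands a barrier of 21.6 kcal/mol in electronic energy above the complex of the two partners at ωB97M-V/def2-TZVP//B3LYP-D3(BJ)/def2-SVP in the gas phase.

Where does the transition state lie? 43% of the stretch of the path in which the bonds change lies before the transition state. The two new bonds give another way to place it. Early or late is judged here by the bond orders: on average the two forming bonds have come 31% of their way at the transition state (early under 40%, late over 60%), which makes it early; the place on the way, in per cent of the stretch, is a second measure. Along the whole way, the path has a single stage.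

What do C8-C4 and O6-C9 look like close to the far end of the stretch? The point at 99% of the stretch of the path in which the bonds change has an electronic energy at B3LYP-D3(BJ)/def2-SVP in the gas phase of 25.5 kcal/mol below the complex of the two partners, with 1.57 Å for C8-C4 (bond order 0.95), 1.48 Å for O6-C9 (0.93). At 99% of that stretch the path is not yet at its end: the energy there lies 12.0 kcal/mol above the minimum at the product end of the path. The step carries a -37.5 kcal/mol reaction energy in electronic energy between the minima at the two ends of the path at B3LYP-D3(BJ)/def2-SVP in the gas phase.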